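`OC[c:1]1[n:2][n:3][cH:10][n:4][n:7]1.C[C:11]#[CH:6]>>C[C:11]1=[CH:6][C@H:10]2[N:3]=[N:2][C@:1]1(CO)[N:7]=[N:4]2`

`Br[c:1]1[n:2][n:3][cH:10][n:4][n:7]1.C[C:11]#[CH:6]>>C[C:11]1=[CH:6][C@H:10]2[N:3]=[N:2][C@:1]1(Br)[N:7]=[N:4]2`

One class holds both reactions shown: taken from left to right as drawn, either one is a Diels-Alder reaction of an azine with an alkyne.

Both reactions have propyne on the left-hand side, methyl group on C11 and terminal hydrogen on C6. Its partner on that side is a six-membered ring of C1, N2, N3, C10, N4 and N7, with a hydrogen on C10. The right-hand side of each is one bicyclic molecule: bridgeheads C1 and C10, linked by three bridges of two atoms each, namely N2-N3, N7-N4 and C11-C6. Two bonds are new on the right-hand side in each member: C1-C11 and C10-C6. No connection of the left-hand side is gone. C11-C6 is a triple bond on the left and a double bond on the right. In the ring, C1-N2, C1-N7, N3-C10 and N4-C10 drop to single bonds, and N2-N3 and N7-N4 rise to double bonds. Now the one thing that differs: the group on C1, directly on an atom whose bonds change. The hydroxymethyl member has a hydroxymethyl group there, attached through its carbon; the bromo member has a bromine atom. On the right-hand side that group is on the bridgehead C1, now bonded to C11, the carbon with the methyl group.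

Two reaction energies within 1.0 kcal/mol of each other are too close to call; otherwise the more negative one is named as the lower; neither kind of energy has structures of its own: structures and harmonic frequencies are those of B3LYP-D3(BJ)/def2-SVP; neither the level nor the medium changes: each number is a reaction energy at B3LYP-D3(BJ)/def2-SVP in the gas phase; right-hand side less left-hand side, taken between the separate, relaxed molecules of the two sides: that is either member's reaction energy; the conditions behind a free energy are an ideal gas at 1 atm for each molecule, and 298.15 K; both reactions join two molecules into one; the entropy lost with the free motion of two molecules enters only the free energy, with a plus sign.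

In electronic energy the hydroxymethyl member shows a reaction energy of -41.5 kcal/mol, the bromo member one of -39.8 kcal/mol; the two differ by 1.7 kcal/mol, with the hydroxymethyl member the lower.

Taken in free energy, the reaction energy is -23.9 kcal/mol in the hydroxymethyl member's case and -23.8 kcal/mol in the bromo member's; the two differ by 0.1 kcal/mol: too close to call.

The difference, the bromo member's reaction energy less the hydroxymethyl member's, is what a formal exchange would cost or give: the bromo member's reaction forwards together with the hydroxymethyl member's backwards.

On going from electronic energy to free energy the reaction energy of the hydroxymethyl member shifts by +17.6 kcal/mol, the one of the bromo member by +16.0 kcal/mol; that takes the difference from +1.7 kcal/mol to +0.1 kcal/mol: a change of 1.6 kcal/mol.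

Within the class (100 counted pairs from 84 reactions), this change of the kind of energy shifts a reaction energy by 16.9 kcal/mol and the difference within a pair by 1.0 kcal/mol, median sizes; in eight pairs out of ten the difference changes by at most 1.6 kcal/mol; for the 82 pairs that can be ranked in electronic energy, the ranking in free energy is the same in 77, reversed in none and too close to call in 5; this pair was itself counted for the class.

On a further pair from this class, take the difference as it stands in electronic energy and use that value in free energy: eight pairs out of ten stay within 1.6 kcal/mol; the lower member stays the lower in 77 of 82 pairs that can be ranked; a difference changes by 1.0 kcal/mol in the median, a reaction energy on its own shifts by 16.9 kcal/mol: at least twice as much; what is measured is the change of the kind of energy, not the error of the harmonic treatment.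

The rule, applied to this pair, misses by 1.6 kcal/mol, within the 1.6 kcal/mol allowed; the ranking that can be given in electronic energy, with the hydroxymethyl member lower, is too close to call in free energy.

How often such an estimate holds was counted on some computed cases of the class; for further cases it may hold less often.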